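In `C[C:5](C)=[N+:2]=[N-:3].O=[N+]([O-])c1ccc(C[C:9]#[CH:8])cc1>>C[C:5]1(C)[N:2]=[N:3][CH:8]=[C:9]1Cc1ccc([N+](=O)[O-])cc1`, two methyl groups sit on C5, the carbon end of the diazo unit, and N3 stands at its far end beyond N2. On the other partner C8 carries a hydrogen, and C9 carries a methylene group joined to a benzene ring with a nitro group para to it.

The step drawn here, read from left to right, is a 1,3-dipolar cycloaddition of a diazo compound to an alkyne.

Which bonds change? C5-C9 forms and N3-C8 forms. The new ring holds five atoms: C5, N2, N3, C8 and C9. C5-N2 drops to a single bond. The triple bond C9-C8 drops to a double bond.

What should it cost to get there? The forecaster reasoned that the methyl groups on C5 should raise the highest occupied orbital and make the diazo partner more reactive. The same methyl groups would also burden the atom that must reach the alkyne. It judged that the nitro-bearing ring would help only slightly from one carbon away. The linear triple bond would have to bend in a tight cyclic transition state, and that should cost energy. The forecaster inferred a barrier from these opposing pulls.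

And what should the step release? The forecaster reasoned that two strong new bonds should make the step strongly downhill. The quaternary ring carbon would take back some of that gain.

How high is the barrier? The level is ωB97M-V/def2-TZVP//B3LYP-D3(BJ)/def2-SVP in the gas phase, the energies are given in electronic energy and a barrier is counted from the separated molecules, unless something else is named. The calculation finds a 12.8 kcal/mol barrier at ωB97M-V/def2-TZVP//B3LYP-D3(BJ)/def2-SVP in the gas phase, in electronic energy, above the separated molecules. The blind forecast of 13.0 kcal/mol for the barrier in electronic energy above the separated molecules at ωB97M-V/def2-TZVP//B3LYP-D3(BJ)/def2-SVP in the gas phase turned out 0.2 kcal/mol too high, which counts as a hit.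

Where does the count begin? The separated molecules give one zero, and the complex of the two partners gives another. That second zero carries a 19.0 kcal/mol barrier at ωB97M-V/def2-TZVP//B3LYP-D3(BJ)/def2-SVP in the gas phase, in electronic energy, above the complex of the two partners. Counted from the complex of the two partners the barrier in electronic energy at B3LYP-D3(BJ)/def2-SVP in the gas phase is 8.0 kcal/mol higher than counted from the separated molecules. Keep basis-set superposition in mind: with a double-zeta basis, partners that sit close use each other's basis functions, so the complex and the saddle point both come out a few kcal/mol too low relative to the separated molecules.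

How much does the method matter? Across the methods, the barrier in electronic energy above the separated molecules in the gas phase, always with the saddle point and the minima on both sides as optimised at B3LYP-D3(BJ)/def2-SVP, comes to 9.5 kcal/mol at B3LYP-D3(BJ)/def2-SVP, 12.2 kcal/mol at M06-2X/6-311+G(d,p), 14.9 kcal/mol at M06-2X/def2-TZVP, 11.0 kcal/mol at PBE0-D3(BJ)/def2-TZVP and 12.8 kcal/mol at ωB97M-V/def2-TZVP. One at a time, in electronic energy in the gas phase, the change from B3LYP-D3(BJ)/def2-SVP to PBE0-D3(BJ)/def2-TZVP//B3LYP-D3(BJ)/def2-SVP raises the barrier, counted from the separated molecules, by 1.5 kcal/mol. Next, in electronic energy in the gas phase, the change from B3LYP-D3(BJ)/def2-SVP to M06-2X/6-311+G(d,p)//B3LYP-D3(BJ)/def2-SVP raises the barrier, counted from the separated molecules, by 2.7 kcal/mol. The last of these shifts is this: in electronic energy in the gas phase, the change from B3LYP-D3(BJ)/def2-SVP to M06-2X/def2-TZVP//B3LYP-D3(BJ)/def2-SVP raises the barrier, counted from the separated molecules, by 5.4 kcal/mol.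

What does a surrounding medium do? Going from the gas phase to a conductor-like polarizable continuum model of acetonitrile at B3LYP-D3(BJ)/def2-SVP, in electronic energy, raises the barrier, counted from the separated molecules, by 1.6 kcal/mol, and going from the gas phase to the SMD (solvation model based on density) continuum model of acetonitrile at B3LYP-D3(BJ)/def2-SVP, in electronic energy, raises the barrier, counted from the separated molecules, by 1.6 kcal/mol. The other medium comes next. Going from the gas phase to a conductor-like polarizable continuum model of toluene at B3LYP-D3(BJ)/def2-SVP, in electronic energy, moves the barrier, counted from the separated molecules, by 0.9 kcal/mol: the two values count as about the same, and going from the gas phase to the SMD (solvation model based on density) continuum model of toluene at B3LYP-D3(BJ)/def2-SVP, in electronic energy, raises the barrier, counted from the separated molecules, by 1.4 kcal/mol.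

Where does the step lead? The path has a -54.1 kcal/mol reaction energy at ωB97M-V/def2-TZVP//B3LYP-D3(BJ)/def2-SVP in the gas phase, in electronic energy, between the minima at the two ends of the path. The same path also has a -49.1 kcal/mol reaction energy at B3LYP-D3(BJ)/def2-SVP in the gas phase, in electronic energy, between the minima at the two ends of the path. The two sides have a -60.4 kcal/mol reaction energy at ωB97M-V/def2-TZVP//B3LYP-D3(BJ)/def2-SVP in the gas phase, in electronic energy, between the separate, relaxed molecules of the two sides. The blind forecast of -48.0 kcal/mol for the reaction energy in electronic energy between the separate, relaxed molecules of the two sides at ωB97M-V/def2-TZVP//B3LYP-D3(BJ)/def2-SVP in the gas phase turned out 12.4 kcal/mol too high.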